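In the addition of `C=[N+]=[N-]` to `CC#Cc1ccccc1`, which of the two possible orientations has the lower barrier, and how do the two transition states compare?

In `C[C:5]#[C:9]c1ccccc1` the triple bond joins C5 and C9. C5 bears the methyl group, and C9 bears the phenyl ring. In `[CH2:6]=[N+:4]=[N-:8]` the chain of three atoms runs from the methylene carbon C6 through the central nitrogen N4 to the terminal nitrogen N8. Its two ends, C6 and N8, are the atoms that take up new bonds, and each can go to either alkyne carbon.

Two bonds form on each path. Path 2 is drawn as `[CH2:6]=[N+:4]=[N-:8].C[C:5]#[C:9]c1ccccc1>>C[C:5]1=[C:9](c2ccccc2)[CH2:6][N:4]=[N:8]1`: C6-C9 and N8-C5 are the new bonds. In its product the ring methylene stands next to the carbon with the phenyl ring, and N8 sits on the carbon with the methyl group. Path 1 is drawn as `[CH2:6]=[N+:4]=[N-:8].C[C:5]#[C:9]c1ccccc1>>C[C:5]1=[C:9](c2ccccc2)[N:8]=[N:4][CH2:6]1`: C6-C5 and N8-C9 are the new bonds. In its product the ring methylene stands next to the carbon with the methyl group, and N8 sits on the carbon with the phenyl ring. Both products hold a ring of five atoms, and in both C6-N4 drops to a single bond and C5-C9 drops to a double bond.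

The forecaster reasoned that C6 was the nucleophilic end of the dipole, and that N8 was the electrophilic end. It thought that the choice would rest on which alkyne carbon was the better acceptor for C6. The forecaster argued that the phenyl ring would pull down the lowest empty orbital of the alkyne and leave its largest coefficient on C5. The methyl group on C5 was expected to push the other way, but the forecaster judged that effect weak. It reasoned that C6 should bond to C5 and that N8 should bond to C9. The phenyl ring was also expected to sit more comfortably beside the slim nitrogen end than beside C6 with its two hydrogens. The forecaster expected that path 1 would have the lower barrier.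

Unless something else is named, barriers are counted from the separated molecules and given in electronic energy, in the gas phase, at ωB97M-V/def2-TZVP//B3LYP-D3(BJ)/def2-SVP. The blind forecast that path 1 would have the lower barrier does not hold: the barrier in electronic energy above the separated molecules at ωB97M-V/def2-TZVP//B3LYP-D3(BJ)/def2-SVP in the gas phase on path 1, 19.5 kcal/mol, and that on path 2, 19.1 kcal/mol, are about the same.

What do the two saddle points look like? In each, the reacting atoms form a ring of five atoms. The optimised structure on path 2 has lengths of 2.25 Å for C6-C9 and 2.31 Å for N8-C5 at the transition state of path 2. The bond orders are of Wiberg's kind, in the IAO basis, at B3LYP-D3(BJ)/def2-SVP. C6-C9 stands at 29% of its change in bond order at the transition state of path 2, and N8-C5 stands at 23% of its change in bond order.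

Path 1 has lengths of 2.18 Å for C6-C5 and 2.47 Å for N8-C9 at the transition state of path 1. Its two new bonds compare as follows: C6-C5 stands at 33% of its change in bond order, and N8-C9 stands at 18% of its change in bond order. Seen across the two routes, the transition state is early in both paths.

How far apart do the two barriers stand? The barrier in electronic energy above the separated molecules at ωB97M-V/def2-TZVP//B3LYP-D3(BJ)/def2-SVP in the gas phase of path 2 and that of path 1 lie 0.4 kcal/mol apart, which counts as about the same. Path 2 and path 1 lie too close to name a winner.

What of the two products? In the calculation, the reaction energy in electronic energy between the separate, relaxed molecules of the two sides at ωB97M-V/def2-TZVP//B3LYP-D3(BJ)/def2-SVP in the gas phase on path 1, -55.1 kcal/mol, and that on path 2, -55.6 kcal/mol, are about the same.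

One further pair of barriers completes the answer: the barrier in electronic energy above the separated molecules at B3LYP-D3(BJ)/def2-SVP in the gas phase on path 1, 16.0 kcal/mol, and that on path 2, 16.3 kcal/mol, are about the same.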